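At the reactant end of the path, before any bond has started to change, there is a single molecule, a six-membered ring of four carbon atoms and two nitrogen atoms: `O=CC1=C[C@H](c2ccccc2)N=NC1`. The reaction as drawn takes it to two molecules: `O=C[C:6]1=[CH:8][C@H:9](c2ccccc2)[N:5]=[N:2][CH2:3]1>>O=C[C:6](/[CH:8]=[CH:9]/c1ccccc1)=[CH2:3].[N:5]#[N:2]`. As drawn, from left to right, this step is a retro-Diels-Alder loss of dinitrogen from a 3,6-dihydropyridazine to a diene.

Going round the ring by its labels, C6 carries the aldehyde group and is joined by a double bond to C8, which bears one hydrogen. C8 is joined to C9, which bears one hydrogen and the phenyl group and is a stereocentre as drawn. C9 is joined to N5, N5 by a double bond to N2, N2 to the methylene carbon C3, and C3 back to C6, and there the ring closes. The two nitrogen atoms carry no substituent and stand side by side, with C9 on one flank and C3 on the other.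

The two flanks differ as drawn. N5 is bound to C9, the carbon that carries the phenyl group directly. N2 is bound to C3, which carries two hydrogens and no other group, and the neighbour of C3 is C6, the carbon with the aldehyde group. C6 and C9 are linked through C8.

Two bonds break in this step: C9-N5 and C3-N2. The ring opens at these two places, one on either side of the nitrogen pair, and no new bond joins atoms that were unbonded in the ring. The N2-N5 bond rises to a triple bond, and the two nitrogen atoms leave as dinitrogen, `N#N`. In the carbon skeleton, C9-C8 rises to a double bond, C6-C3 rises to a double bond, and C8-C6 drops to a single bond. The four carbon atoms stay linked in the order C3, C6, C8, C9, now as an open chain. No bond to the aldehyde group or the phenyl group is among those that change, and each group stays on its carbon. The diene `[CH2:3]=[C:6](C=O)/[CH:8]=[CH:9]/c1ccccc1` has a terminal methylene group at C3, the aldehyde group on the inner carbon C6, and the phenyl group at the far end on C9, trans to C6 across the C9-C8 double bond as drawn. No stereocentre remains in it.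

At B3LYP-D3(BJ)/def2-SVP in the gas phase: electronic energies, counted from the minimum at the reactant end of the path; a bond's progress is the share made of its change in Wiberg bond order between the path's two ends. 3.6 kcal/mol up to the saddle point, -38.2 kcal/mol from end to end of the path. At the saddle point C9-N5 measures 1.91 Å (bond order 0.54) and C3-N2 measures 1.62 Å (bond order 0.77). The 274 steps of its class, computed alike, have a median of 38% for how far the two breaking bonds have come at the saddle point, and eight of ten lie between 35% and 41%; here it is 29% on the mean: this step lies under the lower end of that span. These steps split at their median reaction energy, -31.5 kcal/mol: the more downhill half has its saddle points at a median of 38%, the other half at 39%: within a point of each other: in this class the two halves do not part; this step is of the more downhill half. Three classes, computed alike and ordered by their median reaction energies, each with that median and, behind it, the median of how far the bonds have come at its saddle points: this step's class, 274 steps: -31.5 kcal/mol, 38%; a transfer of two hydrogens from formic acid to an imine, drawn as one step, 37 steps: -17.3 kcal/mol, 50%; a loss of carbon monoxide from a furan-2,3-dione to an alpha-oxoketene, 158 steps: +18.8 kcal/mol, 69%. On a next step of this step's class allow for 3 points to either side of the class's median: eight of ten or more of its steps lie within that.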